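Exam question: follow the step `COC/[CH:1]=[O+:8]/[BH-:9](C)C>>COC[CH2:1][O:8][B:9](C)C` from the reactant end of its path to the product end, and state how high the barrier stands and where the transition state lies.

Answer: the bond H9-C1 has to be made and the bond B9-H9 has to be broken. The reactant `COC/[CH:1]=[O+:8]/[BH-:9](C)C` carries H9 on B9, along with two methyl groups. B9 carries a formal negative charge. O8 has a formal positive charge, a bond to B9 and a double bond to C1. C1 has three neighbours: O8, its own hydrogen and the methylene carbon of the methoxymethyl chain. In the product `COC[CH2:1][O:8][B:9](C)C` the former H9 stands on C1, which then has four neighbours. C1-O8 drops to a single bond. B9 is bonded to O8 and to the two methyl groups, and no atom carries a formal charge. O8 has the same two neighbours on both sides, C1 and B9. The one atom that changes its partner is H9. The methoxymethyl chain and the two methyl groups are drawn alike on both sides.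

The step drawn here, read from left to right, is a hydride shift from boron to carbon in the Lewis adduct of a borane and a carbonyl compound. Along the path the bonds change in one stage.

The path can now be followed, with C1, B9 and H9 as the atoms to watch. What follows is electronic energy at B3LYP-D3(BJ)/def2-SVP in the gas phase wherever nothing else is named, with each barrier counted from the minimum at the reactant end of the path. Bond orders are Wiberg bond orders in the IAO basis and charges are IAO charges.

Look at the distances from H9 to C1 and to B9: 1% into the stretch of the path in which the bonds change, the electronic energy at B3LYP-D3(BJ)/def2-SVP in the gas phase stands at 10.2 kcal/mol above the minimum at the reactant end of the path; H9-C1 is 2.11 Å long (bond order 0.05), B9-H9 is 1.24 Å long (0.88).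

How high is the barrier of this step? The calculation gives a barrier in electronic energy above the minimum at the reactant end of the path at B3LYP-D3(BJ)/def2-SVP in the gas phase that comes to 10.8 kcal/mol. Right beside it stands a barrier in electronic energy above the minimum at the reactant end of the path at ωB97M-V/def2-TZVP//B3LYP-D3(BJ)/def2-SVP in the gas phase that comes to 9.9 kcal/mol.

Where does the transition state lie? The transition state lies at 17% of the stretch of the path in which the bonds change.

How far have the two bonds at H9 changed at the transition state? The two forming and breaking bonds have made 12% of their change in bond order at the transition state, on average: by that measure (under 40% early, over 60% late) it is early; where it lies on the way, in per cent of the stretch, is another measure.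

Now H9, C1 and B9 once more: 53% into the stretch of the path in which the bonds change, the electronic energy at B3LYP-D3(BJ)/def2-SVP in the gas phase stands at 1.3 kcal/mol below the minimum at the reactant end of the path; H9-C1 is 1.36 Å long (bond order 0.51), B9-H9 is 1.42 Å long (0.37).

In the calculation, at 53% of that stretch the path is not yet at its end: the energy there lies 45.4 kcal/mol above the minimum at the product end of the path. The computed step carries a reaction energy in electronic energy between the minima at the two ends of the path at B3LYP-D3(BJ)/def2-SVP in the gas phase that comes to -46.7 kcal/mol.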